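`COCc1ccc([C:9]#[N+:7][S-:3])cc1.C[CH:5]=[CH2:1]`

Let us start with what is on the board. C9 carries a benzene ring, and that ring has a methoxymethyl group on the carbon opposite. C9 is triple-bonded to N7, which has a formal positive charge, and N7 is bonded to S3, which has a formal negative charge. On the other molecule, C5 carries a methyl group and C1 is a methylene end, the two joined by a double bond. Written out, the step is `COCc1ccc([C:9]#[N+:7][S-:3])cc1.C[CH:5]=[CH2:1]>>COCc1ccc([C:9]2=[N:7][S:3][C@H:5](C)[CH2:1]2)cc1`.

As drawn, from left to right, this step is a 1,3-dipolar cycloaddition of a nitrile sulfide to an alkene.

Two bonds form, C9-C1 and S3-C5. C1-C5 drops to a single bond, and C9-N7 is drawn double on the product side. In the product, C9, N7, S3, C5 and C1 make up a ring of five atoms.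

The saddle point and the minima on both sides are optimised at B3LYP-D3(BJ)/def2-SVP, and each other level here is a single point on those geometries. That leaves us with open questions. How high is the barrier of this step at each level? How far does each number lie from the one at the geometry's own level? And what do we write down for the reaction energy at each level?

Energies are given in electronic energy at B3LYP-D3(BJ)/def2-SVP in the gas phase, unless something else is named, and a barrier is counted from the separated molecules. For the saddle point, the calculation finds a barrier in electronic energy above the separated molecules at B3LYP-D3(BJ)/def2-SVP in the gas phase that comes to 5.1 kcal/mol. The single points open with a barrier in electronic energy above the separated molecules at M06-2X/def2-TZVP//B3LYP-D3(BJ)/def2-SVP in the gas phase that comes to 11.0 kcal/mol. Next on the board stands a barrier in electronic energy above the separated molecules at ωB97X-D/6-311+G(d,p)//B3LYP-D3(BJ)/def2-SVP in the gas phase that comes to 10.5 kcal/mol. The last entry is a barrier in electronic energy above the separated molecules at ωB97X-D/def2-SVP//B3LYP-D3(BJ)/def2-SVP in the gas phase that comes to 8.9 kcal/mol.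

Now the product side, in the same order. We begin with a reaction energy of -44.9 kcal/mol in electronic energy between the separate, relaxed molecules of the two sides at B3LYP-D3(BJ)/def2-SVP in the gas phase. Then we write a reaction energy of -46.6 kcal/mol in electronic energy between the separate, relaxed molecules of the two sides at M06-2X/def2-TZVP//B3LYP-D3(BJ)/def2-SVP in the gas phase. Below that comes a reaction energy of -49.4 kcal/mol in electronic energy between the separate, relaxed molecules of the two sides at ωB97X-D/6-311+G(d,p)//B3LYP-D3(BJ)/def2-SVP in the gas phase. The column closes with a reaction energy of -51.8 kcal/mol in electronic energy between the separate, relaxed molecules of the two sides at ωB97X-D/def2-SVP//B3LYP-D3(BJ)/def2-SVP in the gas phase.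

That leaves the barriers, level by level, against the geometry's own level. Starting from the top of our list, set against B3LYP-D3(BJ)/def2-SVP, M06-2X/def2-TZVP//B3LYP-D3(BJ)/def2-SVP raises the barrier, counted from the separated molecules, by 5.9 kcal/mol, both in electronic energy in the gas phase. For the next entry, set against B3LYP-D3(BJ)/def2-SVP, ωB97X-D/6-311+G(d,p)//B3LYP-D3(BJ)/def2-SVP raises the barrier, counted from the separated molecules, by 5.4 kcal/mol, both in electronic energy in the gas phase. Finally, set against B3LYP-D3(BJ)/def2-SVP, ωB97X-D/def2-SVP//B3LYP-D3(BJ)/def2-SVP raises the barrier, counted from the separated molecules, by 3.8 kcal/mol, both in electronic energy in the gas phase.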